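`O=[C:2]=[CH:7]Br.COC(C[CH:9]=[O:1])OC`

The forecaster thought straight away of a ketene adding across an aldehyde carbonyl to give a lactone. The drawings supply the atoms for that idea. C2 is the central carbon of the ketene and C7 is its end carbon, which carries the bromine. C9 is the aldehyde carbon and O1 is its oxygen, and one methylene group links C9 to a carbon with two methoxy groups. C7-C9 forms, C2-O1 forms, C7-C2 drops to a single bond and C9-O1 drops to a single bond. The drawn product is a four-membered lactone with the bromine and the acetal chain on neighbouring ring carbons.

The forecaster reasoned that C2 should be the strongly electrophilic centre of the ketene. It expected O1 to attack C2 first, and it expected C2-O1 to be well developed at the saddle point. C7-C9 should form later and should stay long at the saddle point. The forecaster argued that bromine on C7 would make the ketene more electrophilic. The forecaster judged the aldehyde unactivated and its acetal too remote to conjugate with the carbonyl. The forecaster reasoned from the reactive cumulene and the missing Lewis acid to a guess at the barrier above the encounter complex. It pictured C2-O1 as clearly shortened from a contact between neighbours yet short of the finished ester bond. It expected C7-C9 to stay the longer of the two. The forecaster concluded that the transition state would be central, with one bond clearly under way and the other only starting.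

Now the calculation takes over. Partner A is `O=[C:2]=[CH:7]Br`, which bears C2 and C7, and partner B is `COC(C[CH:9]=[O:1])OC`, which bears O1 and C9. The path has a single stage, and the saddle point on it carries a single imaginary frequency of 431i cm-1. That motion is shared out between the two new bonds. Of the stretching of the two forming bonds in the imaginary mode, C2-O1 makes up 76%.

Start with the lengths of the bonds being made. The optimised structure has a C2-O1 distance of 1.83 Å at the transition state, and the forecast of 1.75 Å for C2-O1 is 0.08 Å shorter than the calculated value and counts as a hit. For the carbon-carbon bond, the saddle point carries a C7-C9 distance of 2.26 Å; the forecast of 2.35 Å for C7-C9 is 0.09 Å longer than the calculated value and counts as a hit. Where the path ends in the ring, the calculation has a C7-C9 distance of 1.55 Å at the product end of the path and a C2-O1 distance of 1.37 Å.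

Bond orders come next, and by bond order is meant the Wiberg bond order in the IAO basis, by charge the IAO charge, at B3LYP-D3(BJ)/def2-SVP. The two new bonds stand at C2-O1 with a bond order of 0.39 at the transition state and C7-C9 with a bond order of 0.30. The two double bonds of the partners carry C7-C2 with a bond order of 1.36 and C9-O1 with a bond order of 1.40. On the way to the ring, C2-O1 has covered 37% of the way to its product bond order, and C7-C9 has covered 31% of the way to its product bond order. The two forming bonds have made 34% of their change in bond order on average. The balance between them comes out as a synchronicity of 0.92 at the transition state. On the overall look of the saddle point, the blind forecast that the transition state would be central does not hold: this is an early transition state.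

A chemist also asks where the electrons sit. At the saddle point, partner A shows a net charge of 0.00 e on partner A at the transition state and partner B shows a net charge of 0.00 e on partner B at the transition state. For the atoms of the new carbon-oxygen bond, C2 shows 0.45 e on C2 at the reactant end of the path and 0.46 e on C2 at the transition state. O1 shows -0.38 e on O1 at the reactant end of the path and -0.41 e on O1 at the transition state.

For the energies of the step, unless something else is named, an energy here is an electronic energy with zero-point energy at ωB97M-V/def2-TZVP on geometries from B3LYP-D3(BJ)/def2-SVP in the gas phase, and a barrier is counted from the complex of the two partners. The step as a whole carries a reaction energy in electronic energy with zero-point energy between the minima at the two ends of the path at ωB97M-V/def2-TZVP//B3LYP-D3(BJ)/def2-SVP in the gas phase that comes to -27.2 kcal/mol. The frontier orbitals of the two partners are the next thing to look at. The gap from the HOMO of partner A to the LUMO of partner B at B3LYP-D3(BJ)/def2-SVP, 5.8 eV, is larger than the gap from the HOMO of partner B to the LUMO of partner A at B3LYP-D3(BJ)/def2-SVP, 4.6 eV. Bending the two partners into their saddle-point shapes has a price. The electronic distortion energy of partner A at B3LYP-D3(BJ)/def2-SVP in the gas phase, 17.9 kcal/mol, is larger than that of partner B, 8.7 kcal/mol. The 17.9 kcal/mol of electronic energy to distort partner A, the 8.7 kcal/mol of electronic energy to distort partner B and the electronic interaction energy of -11.4 kcal/mol between them add up to the barrier of 15.2 kcal/mol in electronic energy above the separated molecules at B3LYP-D3(BJ)/def2-SVP in the gas phase. The climb from the complex stands as a barrier in electronic energy with zero-point energy above the complex of the two partners at ωB97M-V/def2-TZVP//B3LYP-D3(BJ)/def2-SVP in the gas phase that comes to 25.2 kcal/mol. The blind forecast of 24.0 kcal/mol for the barrier in electronic energy with zero-point energy above the complex of the two partners at ωB97M-V/def2-TZVP//B3LYP-D3(BJ)/def2-SVP in the gas phase lies 1.2 kcal/mol under the calculated value and counts as a hit.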